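Student: the same allyl vinyl ether can rearrange through a chair or through a boat; what separates the two paths, and how high is each barrier?

Start with the drawing, `C/[CH:5]=[CH:1]/[CH2:2][O:4]/[CH:3]=[CH:9]/F`. It is an open chain in which O4 links the methylene carbon C2 to the vinyl carbon C3. On the allyl side C2 is bonded to C1, and C1 is doubly bonded to C5, which bears a methyl group. On the vinyl side C3 is doubly bonded to C9, which bears a fluorine. The two ends of the reacting chain, C5 and C9, each carry one substituent, and both double bonds are drawn trans.

The bonds that change are the same on both paths. C9-C5 forms and O4-C2 breaks. C3-O4 rises to a double bond, which gives the aldehyde, and C2-C1 rises to a double bond, which gives the terminal alkene. C9-C3 drops to a single bond, and C1-C5 drops to a single bond. At the transition state the reacting atoms form a ring of six atoms, and the fork lies in the shape of that ring. The chair path leads to `[CH2:2]=[CH:1][C@@H:5](C)[C@H:9](F)[CH:3]=[O:4]`, the boat path to `[CH2:2]=[CH:1][C@@H:5](C)[C@@H:9](F)[CH:3]=[O:4]`. The two products differ in the configuration at C9 relative to C5.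

What would one say from the structures alone? A forecaster reasoned that in the chair both the methyl group and the fluorine could take outward, pseudo-equatorial places. It reasoned that the chair should also keep the two fragments staggered across the partial bonds. The boat was thought to set the fragments eclipsed above each other, and the forecaster judged that this eclipsing penalty should carry the gap. Both substituents were small in the forecaster's view, so the difference was expected to stay limited. The fluorine should polarise the new bond alike in both shapes, the forecaster argued. The forecaster expected that the chair path would have the lower barrier, by a stated gap.

A word on conventions: what follows is electronic energy at ωB97M-V/def2-TZVP on geometries from B3LYP-D3(BJ)/def2-SVP in the gas phase wherever nothing else is named, with each barrier counted from the reactant at its lowest located minimum. On the order of the two barriers, the blind forecast that the chair path would have the lower barrier holds: the barrier in electronic energy above the reactant at its lowest located minimum at ωB97M-V/def2-TZVP//B3LYP-D3(BJ)/def2-SVP in the gas phase on the boat path, 33.3 kcal/mol, is higher than that on the chair path, 28.4 kcal/mol. The blind forecast of 4.0 kcal/mol for the gap by which the chair path would lie below the other, both barriers taken in electronic energy above the reactant at its lowest located minimum at ωB97M-V/def2-TZVP//B3LYP-D3(BJ)/def2-SVP in the gas phase, came out 0.9 kcal/mol too small, which counts as a hit.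

Now follow each path to its saddle point. The optimised chair structure has 2.36 Å for C9-C5 and 1.96 Å for O4-C2 at the chair transition state. The boat structure has 2.47 Å for C9-C5 and 2.04 Å for O4-C2 at the boat transition state. For progress along the bonds, the bond orders are of Wiberg's kind, in the IAO basis and the charges are IAO charges, at B3LYP-D3(BJ)/def2-SVP. In the chair ring, at the chair transition state, C9-C5 is less advanced than O4-C2. In the boat ring, at the boat transition state, O4-C2 is further along than C9-C5. As for the place of the saddle point along the way, the transition state is central in both paths.

The verdict on the fork comes next: the chair path is favoured over the boat path, of the paths computed. In numbers, the barrier in electronic energy above the reactant at its lowest located minimum at ωB97M-V/def2-TZVP//B3LYP-D3(BJ)/def2-SVP in the gas phase of the boat path lies 4.9 kcal/mol above that of the chair path.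

What do the paths share? On the charges, the two paths are about the same in the charge on C9, the charge on O4, the charge on C2 and the charge on C5, all at the transition state. On the energy of the overall change, the reaction energy in electronic energy between the separate, relaxed molecules of the two sides at ωB97M-V/def2-TZVP//B3LYP-D3(BJ)/def2-SVP in the gas phase on the chair path, -20.7 kcal/mol, and that on the boat path, -21.0 kcal/mol, are about the same.

That leaves the distances. For the new bond, C9-C5 at the boat transition state, 2.47 Å, is longer than that bond at the chair transition state, 2.36 Å. And the length of the breaking bond at the transition state?

In this pair the lower barrier in electronic energy above the reactant at its lowest located minimum at ωB97M-V/def2-TZVP//B3LYP-D3(BJ)/def2-SVP in the gas phase goes with the shorter O4-C2 distance at the transition state.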